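On the ring partner `COC(=O)[c:6]1[cH:4][cH:8][cH:5]oc1=O`, the reacting atom C6 carries the methyl ester group and is bonded to the lactone carbonyl carbon, while the reacting atom C5 carries one hydrogen and is bonded to the ring oxygen. On the alkene `C/[CH:2]=[CH:1]/Cl`, C1 carries chlorine and one hydrogen, C2 carries a methyl group and one hydrogen, and the chlorine and the methyl are drawn trans across C1-C2. The whole step with its labels: `COC(=O)[c:6]1c(=O)o[cH:5][cH:8][cH:4]1.C/[CH:2]=[CH:1]/Cl>>COC(=O)[C@:6]12C(=O)O[C@H:5]([CH:8]=[CH:4]1)[C@@H:2](C)[C@@H:1]2Cl`. The step drawn here, read from left to right, is a Diels-Alder reaction of a 2-pyrone with an alkene.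

The pyrone ring has six members, one of them oxygen, and its two ring double bonds are drawn as C6-C4 and C8-C5. The product side is one molecule, the bicyclic lactone `COC(=O)[C@@:6]12[CH:4]=[CH:8][C@@H:5](OC1=O)[C@@H:2](C)[C@@H:1]2Cl`. C6-C1 is a new bond. C5-C2 is a new bond. No bond is gone from the drawing. C1-C2 drops to a single bond, C6-C4 drops to a single bond, C8-C5 drops to a single bond, and C4-C8 rises to a double bond.

In the product, C6 and C5 are the bridgeheads, joined by three bridges: the lactone carbonyl carbon with the ring oxygen, then C4 and C8, then C1 and C2. C6 has no hydrogen and carries the ester group. The chlorine-bearing C1 is bonded to C6, and the methyl-bearing C2 is bonded to C5, which also holds the ring oxygen. C6, C5, C2 and C1 are each drawn with a defined configuration.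

One set of geometries, optimised at B3LYP-D3(BJ)/def2-SVP, serves both levels; each reaction energy is taken between the separate, relaxed molecules of the two sides; all energies are electronic energies in the gas phase. This step's reaction energy is -14.7 kcal/mol at B3LYP/def2-SVP and -26.5 kcal/mol at B3LYP-D3(BJ)/def2-SVP: the reaction energy shifts by -11.8 kcal/mol. Over 317 counted steps of this class, the shift has its median at -10.4 kcal/mol; -12.2 kcal/mol to -8.8 kcal/mol holds eight of ten; this step is among those counted and lies inside that span. With a further step of this class in hand, the class's rule gives that step's reaction energy at B3LYP-D3(BJ)/def2-SVP as the one at B3LYP/def2-SVP less 10.4 kcal/mol, with a margin of 1.8 kcal/mol, that span's farthest reach from its median; the margin is on the shift between the two levels alone, not on how accurate either level is. Applied to this step, the rule turns -14.7 kcal/mol into -25.1 kcal/mol (less 10.4 kcal/mol); the calculation at B3LYP-D3(BJ)/def2-SVP has -26.5 kcal/mol; the two values lie 1.4 kcal/mol apart, inside the margin.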